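Two bonds have to change in `CC/[C:3](=[N:1]\C)[O:6][C:8](C)=O>>CC[C:3]([N:1](C)[C:8](C)=O)=[O:6]`: N1-C8 has to be made and O6-C8 has to be broken. The step drawn here, read from left to right, is a Mumm rearrangement. What do you have on the left? An imidate, with an ethyl group on C3 and a methyl group on N1, whose oxygen O6 carries an acetyl group through its carbonyl carbon C8. And on the right? An imide, in which N1 carries the methyl group and two acyl groups: the acetyl group, bonded through C8, and the propanoyl group, bonded through C3. How many carbons does N1 hold? Two on the left, C3 and its methyl carbon, and three on the right, with C8 as the new partner. And O6? It holds C3 and C8 on the left, and C3 alone on the right. What happens at C3? C3-N1 drops to a single bond, and C3-O6 rises to a double bond. O6 is now the carbonyl oxygen of the propanoyl group. Both reaction energies are differences between the reactant and the product, each at its lowest located minimum, product side less reactant side; the geometries, the harmonic frequencies and the energies all come from one level, B3LYP-D3(BJ)/def2-SVP in the gas phase; in this class one molecule becomes another; free energies are for ideal gases at 298.15 K, each species at 1 atm. This step has an electronic reaction energy of -20.3 kcal/mol; in free energy it stands at -17.5 kcal/mol: a correction of +2.8 kcal/mol. This correction is made of +0.5 kcal/mol in zero-point energy and thermal enthalpy and +2.3 kcal/mol in the entropy term. For the 14,077 computed steps of whatever class in which one molecule becomes another, the largest with 26 non-hydrogen atoms, 0.0 kcal/mol is the median correction, and from -1.7 kcal/mol to +2.8 kcal/mol lie four in five; a step of an unknown class can go by its electronic reaction energy alone, give or take 2.8 kcal/mol. Narrowed to this class (147 counted steps) the median correction is +1.7 kcal/mol and four in five fall between +1.0 kcal/mol and +2.3 kcal/mol; the step told here stands over that range. The finer rule puts the reaction energy in free energy of a further step of the class at its electronic reaction energy plus 1.7 kcal/mol, margin 0.7 kcal/mol (how far that range reaches from its median); the two margins come from how far the corrections scatter; the error of the level itself is in neither. Here the rule by the count of molecules leaves -20.3 kcal/mol as it stands, and the calculation gives -17.5 kcal/mol: a gap of 2.8 kcal/mol, inside that rule's margin of 2.8 kcal/mol. With the class known, -20.3 kcal/mol plus 1.7 kcal/mol comes to -18.6 kcal/mol, which leaves 1.1 kcal/mol to the computed -17.5 kcal/mol, outside the class's margin of 0.7 kcal/mol; on this step the class's rule is the closer of the two.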